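`O=[CH:7][NH:8]N[CH:9]=[O:4]`

What does a hydroxy group on N8 do to the barrier of this rearrangement? I start from the structures. The hydrogen member is `O=[CH:7][NH:8]N[CH:9]=[O:4]`, and it goes to `O=[CH:7][O:4][CH:9]1N[NH:8]1`. The hydroxy member is `O=[CH:7][N:8](O)N[CH:9]=[O:4]`, and it goes to `O=[CH:7][O:4][C@@H:9]1N[N:8]1O`. Everything else is the same in both.

I read off the bonds. N8-C9 forms and closes a three-membered ring in the product. C7-O4 forms. N8-C7 breaks. The formyl group on C7 leaves nitrogen and ends up on oxygen. The reacting atoms form a ring of four atoms at the transition state.

Where does the change sit? It sits on N8 itself. N8 takes part in one forming bond and in the breaking bond. That is as close to the action as a group can be.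

Now I need an energy. A note on convention: energies are given in electronic energy at ωB97M-V/def2-TZVP//B3LYP-D3(BJ)/def2-SVP in the gas phase, unless something else is named, and a barrier is counted from the minimum at the reactant end of the path. According to the calculation, going from the hydrogen member to the hydroxy member lowers the barrier in electronic energy above the minimum at the reactant end of the path at ωB97M-V/def2-TZVP//B3LYP-D3(BJ)/def2-SVP in the gas phase by 4.0 kcal/mol, from 67.8 kcal/mol to 63.8 kcal/mol.

Next I go to the saddle points. One more convention: by bond order is meant the Wiberg bond order in the IAO basis, at B3LYP-D3(BJ)/def2-SVP. The bonds at N8 come up for me now. How far has N8-C9 come, set against the other new bond? For the parent, at the transition state of the hydrogen member, N8-C9 is further along than C7-O4. With the hydroxy group in place, N8-C9 is further along than C7-O4 at the transition state of the hydroxy member.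

And the bond that N8 gives up? In the parent, at the transition state of the hydrogen member, N8-C7 is less advanced than N8-C9. For the substituted case, at the transition state of the hydroxy member, N8-C7 is less advanced than N8-C9.

Where along the path does each saddle point lie? The computed bond orders say that the transition state is central in both members.

What about the lengths and the evenness of the change? Side by side, the two members are about the same in the N8-C9 distance, the C7-O4 distance, the N8-C7 distance, the mean share of their change in bond order that the three forming and breaking bonds have made and the synchronicity, all at the transition state.

I check the geometry's own level too. The hydrogen member has a barrier of 73.6 kcal/mol in electronic energy above the minimum at the reactant end of the path at B3LYP-D3(BJ)/def2-SVP in the gas phase for the hydrogen member. The hydroxy member has a barrier of 69.2 kcal/mol in electronic energy above the minimum at the reactant end of the path at B3LYP-D3(BJ)/def2-SVP in the gas phase for the hydroxy member.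

Where does the step end? At the product side, the reaction energy in electronic energy between the minima at the two ends of the path at ωB97M-V/def2-TZVP//B3LYP-D3(BJ)/def2-SVP in the gas phase for the hydrogen member, 32.7 kcal/mol, is higher than that for the hydroxy member, 25.1 kcal/mol.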